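Here is the step, and you start with the groups on and next to its reacting atoms: `C[C@@H]1[C@@H](C(F)(F)F)[C@:6]2(C)[N:9]=[N:8][C@H:5]1[N:7]=[N:2]2>>C[C@@H]1[C@@H](C(F)(F)F)[C:6](C)=[N:9][N:8]=[CH:5]1.[N:7]#[N:2]`. The step drawn here, read from left to right, is a retro-Diels-Alder loss of dinitrogen from the bicyclic adduct of an azine and an alkene.

What sits on C5 and C6, the two carbons that lose a nitrogen? C5 carries a hydrogen and C6 carries a methyl group. And next door? Beside C6 stands the ring carbon with the trifluoromethyl group, and beside C5 stands the ring carbon with a further methyl group. Now you can read the reactant, `C[C@H]1[C@H:5]2[N:8]=[N:9][C@:6](C)([N:2]=[N:7]2)[C@@H]1C(F)(F)F`, as three bridges of two atoms each between C5 and C6. One bridge is that pair of substituted ring carbons, bonded to each other. Another is N8 and N9, joined by a double bond, with N8 on C5 and N9 on C6. The third is N2 and N7, also joined by a double bond, with N7 on C5 and N2 on C6.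

What do you have on the product side? One molecule is `C[C:6]1=[N:9][N:8]=[CH:5][C@H](C)[C@H]1C(F)(F)F`, a six-membered ring with two adjacent nitrogens. The other is dinitrogen, `[N:7]#[N:2]`. Which bonds are gone? C6-N2 breaks, and N7-C5 breaks. Which are new? No two atoms that were apart become bonded. C6-N9 rises to a double bond, C5-N8 rises to a double bond, N8-N9 drops to a single bond, and N2-N7 rises to a triple bond.

Both levels are run on one set of geometries, from B3LYP-D3(BJ)/def2-SVP; all energies are electronic energies in the gas phase; by reaction energy is meant the difference between the separate, relaxed molecules of the two sides. This step's reaction energy is -38.1 kcal/mol at B3LYP/def2-SVP and -32.7 kcal/mol at B3LYP-D3(BJ)/def2-SVP; the shift is +5.4 kcal/mol. In this class, with 538 steps counted, the median shift is +5.4 kcal/mol and eight of ten fall between +4.8 kcal/mol and +5.9 kcal/mol; this step, one of those counted, lies inside that span. For a further step of this class, add 5.4 kcal/mol to the value at B3LYP/def2-SVP, and the result estimates its reaction energy at B3LYP-D3(BJ)/def2-SVP, allowing 0.6 kcal/mol, that span's farthest reach from its median; the margin is on the shift between the two levels alone, not on how accurate either level is. On this step -38.1 kcal/mol plus 5.4 kcal/mol gives -32.7 kcal/mol, which is the value computed at B3LYP-D3(BJ)/def2-SVP to the tenth.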